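What happens to the atoms in `C[CH:7]([OH:8])[CH2:1][O:9]O>>C[CH:7]([O:9]O)[CH2:1][OH:8]`, and how large is the barrier of this step?

Begin with the ring of atoms in which the bonds change: at the saddle point C7, O8, C1 and O9, taken in that sequence, make up a ring of four reacting atoms. Two carbon-oxygen bonds form and two carbon-oxygen bonds break: this pattern the step shares with the other members of its class, steps that start from one molecule, all from two public data sets, all recomputed at one level. Of a structure only the changing bonds, and which of them have an atom in common, decide on membership; 9 non-hydrogen atoms is the largest member's size.

The reactant is one neutral molecule built on a chain of three carbons. At one end of the chain a methyl group is bonded to C7. C7 is a secondary carbon: it bears one hydrogen and a hydroxyl group through O8, and it is bonded to C1. C1 is a methylene carbon with two hydrogens, and it bears a hydroperoxy group through O9, whose second oxygen carries a hydrogen. Between the two structures, C7-O8 breaks and C1-O9 breaks. C7-O9 forms and C1-O8 forms: in the product, also neutral, C7 bears the hydroperoxy group through O9, and C1 bears the hydroxyl group through O8.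

B3LYP-D3(BJ)/def2-SVP, gas phase, for energies, geometries and harmonic frequencies alike; in this class one molecule passes through the saddle point, and both barriers count from the minimum at the reactant end of the path. The energy that vibrations keep at absolute zero, the zero-point energy, differs between starting point and saddle point: that difference is added to the electronic barrier. This step's barrier: 80.4 kcal/mol in electronic energy, 77.5 kcal/mol with zero-point energy; the correction is -2.9 kcal/mol. The class is counted over 127 steps: their median correction is -3.4 kcal/mol, and four in five of them fall between -4.2 kcal/mol and -2.8 kcal/mol; the step told here lies inside that range. On a further step of the class take 3.4 kcal/mol off the electronic barrier and keep a margin of 0.8 kcal/mol: that held in at least four of five counted steps. 80.4 kcal/mol less 3.4 kcal/mol leaves 77.0 kcal/mol; computed: 77.5 kcal/mol; the gap, 0.5 kcal/mol, lies inside the margin.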